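`O=c1o[cH:3][cH:6][cH:4][cH:9]1.C1CC1[CH:2]=[CH2:8]>>O=C1O[C@H:3]2[CH:6]=[CH:4][C@@H:9]1[CH2:8][C@H:2]2C1CC1`

`O=c1o[cH:3][cH:6][cH:4][cH:9]1.c1cc([CH:2]=[CH2:8])ccn1>>O=C1O[C@H:3]2[CH:6]=[CH:4][C@@H:9]1[CH2:8][C@H:2]2c1ccncc1`

As drawn, from left to right, either reaction is a Diels-Alder reaction of a 2-pyrone with an alkene.

One change separates the two drawings: the group on C2 of the alkene. In the cyclopropyl member that group is a cyclopropyl ring of three carbons, joined to C2 through one of them. In the 4-pyridyl member it is a pyridine ring of six atoms, one of them nitrogen, joined to C2 through the carbon opposite that nitrogen. Everything else is shared. The diene in both members is the pyrone, a six-membered ring of one oxygen and five carbons, with the carbonyl carbon next to the ring oxygen. Its other four carbons run in a row, C3, C6, C4 and C9: C3 stands on the ring oxygen and C9 on the carbonyl carbon. The alkene is C2 and C8, and C8 is a bare methylene end. Two bonds form, C9-C8 and C3-C2. In the same step C8-C2, C9-C4 and C6-C3 each drop to a single bond, and C4-C6 rises to a double bond. The changed group therefore stands on a reacting atom: C2 is the alkene end that bonds to C3. Each product is a bridged bicycle with C3 and C9 as bridgeheads. Three two-atom bridges link them: the ring oxygen with the carbonyl carbon, which stay on as a lactone; C6 and C4, now the one alkene; and C2 and C8, with the changed group on C2.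

One set of geometries, from the gas phase, serves both media; gaps of 1.0 kcal/mol or less are left uncalled; a barrier means, for both members, the height above the separated molecules; all barriers here are electronic energies from one level, B3LYP-D3(BJ)/def2-SVP.

For the cyclopropyl member the barrier in the gas phase is 17.6 kcal/mol, for the 4-pyridyl member it is 14.9 kcal/mol: the two lie 2.7 kcal/mol apart, and the 4-pyridyl member has the lower barrier.

The barriers in a conductor-like polarizable continuum model of acetonitrile are 18.3 kcal/mol for the cyclopropyl member and 15.3 kcal/mol for the 4-pyridyl member; between the two lies a gap of 3.0 kcal/mol, the 4-pyridyl member being the lower.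

The change from the gas phase to the conductor-like model of acetonitrile moves the cyclopropyl member's barrier by +0.7 kcal/mol and the 4-pyridyl member's by +0.4 kcal/mol; with its sign, as the 4-pyridyl member's barrier less the cyclopropyl member's, the gap reads -2.7 kcal/mol and then -3.0 kcal/mol: a move of 0.3 kcal/mol.

For the 183 pairs counted in this class, which 132 reactions make up, a gap moves by 0.6 kcal/mol in the median where a barrier moves by 0.6 kcal/mol (sizes alone), and by 1.2 kcal/mol or less in eight pairs of ten; of the 132 pairs whose gap is called in the gas phase, the order in the conductor-like model of acetonitrile is the same in 114, the reverse in none and too close to call in 18; this pair is one of those counted.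

As for a further pair of this class, the estimate of the gap in the conductor-like model of acetonitrile is the gap in the gas phase, to within 1.2 kcal/mol in eight cases of ten; the barriers themselves move no further in this class: 0.6 kcal/mol in the median against 0.6 kcal/mol; how true the continuum model is lies outside these numbers.

For this pair the gap's move is 0.3 kcal/mol: within the 1.2 kcal/mol that covers eight cases of ten; and the order stands: the lower barrier is the 4-pyridyl member's in the gas phase and in the conductor-like model of acetonitrile.

How often such an estimate holds was counted on some computed cases of the class; for further cases it may hold less often.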